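`CO[Si](OC)(OC)[C@H:9]([CH:7]=[CH2:5])[O:6][C:8]#[N:2]`

N2-C5 forms and O6-C9 breaks in this step, which takes `C=C[C@H](OC#N)[Si](OC)(OC)OC` to `CO[Si](/C=C\CN=C=O)(OC)OC`. With the reacting atoms labelled, the reactant reads `CO[Si](OC)(OC)[C@H:9]([CH:7]=[CH2:5])[O:6][C:8]#[N:2]`. C9 is a stereogenic carbon with four different neighbours: a hydrogen, the silicon of a trimethoxysilyl group, O6 and C7. O6 carries C8, and C8 ends in N2 by a triple bond, giving an oxygen-bound cyano group. C7 carries one hydrogen and is doubly bonded to C5, a methylene end with two hydrogens. The three carbons C9, C7 and C5 form an allyl unit, with the silyl group and the oxygen-bound cyano group both on C9 at one end of it and nothing but hydrogen on C5 at the other.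

Reactant and product are isomers, and no hydrogen changes its carbon. The reacting atoms C9, C7, C5, N2, C8 and O6 form a ring of six atoms at the transition state. Around that ring, the drawn bonds shift in the same step: C8-O6 rises to a double bond, C9-C7 rises to a double bond, C7-C5 drops to a single bond, and N2-C8 drops from triple to double.

The labelled product is `CO[Si](OC)(OC)/[CH:9]=[CH:7]\[CH2:5][N:2]=[C:8]=[O:6]`. The trimethoxysilyl group stays on C9, with its three methoxy groups untouched. C9 keeps its hydrogen and is now a doubly bonded carbon, and its stereogenic centre is gone. The stereochemistry now lies in the double bond between C9 and C7, drawn in the (Z) form, with the silicon on C9 and C5 on C7 on the same side. C5 is now a methylene group between C7 and the nitrogen of an isocyanate group, in which C8 stands between N2 and O6.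

For this reaction's class there is a card, counted over 48 reactions that we computed ourselves; as drawn, each is a [3,3]-sigmatropic rearrangement of an allylic cyanate or thiocyanate to an isocyanate or isothiocyanate, and each has a path that joins its two ends; all of them are computed here along the path that forms the new stereogenic double bond in the (Z) form, and start from an allyl cyanate or allyl thiocyanate. A barrier counts from the minimum at the reactant end of the path; all energies are electronic, at ωB97M-V/def2-TZVP//B3LYP-D3(BJ)/def2-SVP in the gas phase. Eight of ten barriers of the card lie between 14.2 kcal/mol and 19.8 kcal/mol; the median is 17.6 kcal/mol. Tried on its own members, each left out in turn, the median of the others misses the calculated barrier by 2.0 kcal/mol on the mean; 67% of these estimates lie within two kcal/mol. Made without this reaction, the estimate is 17.6 kcal/mol. Computed for this reaction itself, the barrier is 14.8 kcal/mol. This barrier lies inside the span in which eight of ten of the card's barriers lie. At 2.8 kcal/mol too high, the estimate's miss is larger than the card's mean error of 2.0 kcal/mol. At the saddle point, for N2-C5 eight of ten of the card's reactions have 2.40 Å to 2.65 Å, the card estimates 2.56 Å, and the calculation gives 2.54 Å; for O6-C9 eight of ten of the card's reactions have 1.97 Å to 2.13 Å, the card estimates 2.05 Å, and the calculation gives 2.03 Å. Judged by how far the bond changes have come, the transition state is early.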